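How far along its path does the saddle point of this rearrangement lie, and does this step go with its class?

Let us begin at the reactant end of the path, before any bond has started to change, with the reaction as drawn: `C[Si](C)(C)O/[CH:6]=[CH:3]\[O:2][CH2:4][C:7]#[CH:9]>>C[Si](C)(C)O[C@H:6]([CH:9]=[C:7]=[CH2:4])[CH:3]=[O:2]`. The step drawn here, read from left to right, is a propargyl Claisen-type [3,3]-sigmatropic rearrangement to an allene.

The reactant is one open-chain molecule, and it helps to walk along it atom by atom. At one end stands a trimethylsilyl group, a silicon carrying three methyl groups, and the oxygen on that silicon is joined to C6. C6 carries one hydrogen and is double-bonded to C3, which also carries one hydrogen. C3 is joined to O2, so this alkene has an oxygen on each of its two carbons: the silyloxy oxygen on C6 and O2 on C3. O2 is an ether oxygen, and its second bond goes to C4, a methylene carbon. C4 is joined to C7, and C7 is triple-bonded to C9, the terminal alkyne carbon. Beyond the silyloxy group on C6, the reacting atoms carry hydrogen alone: one on C6, one on C3, two on C4, one on C9 and none on C7.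

Now take the two bonds that form or break. C6-C9 forms: the alkene carbon bearing the silyloxy group joins the terminal alkyne carbon. O2-C4 breaks: the link between the ether oxygen and the methylene carbon is lost. The bonds between them are redrawn along the chain. C3-O2 rises to a double bond, which makes C3 and O2 an aldehyde group. C6-C3 drops to a single bond. C7-C9 drops to a double bond, and C4-C7 rises to a double bond, which leaves C9, C7 and C4 as an allene with C4 as its methylene end.

The product, `[CH2:4]=[C:7]=[CH:9][C@H:6]([CH:3]=[O:2])O[Si](C)(C)C`, therefore has C6 as a stereocentre carrying four different groups: a hydrogen, the silyloxy group, the aldehyde group and the allene through C9. The silyl group stays on its oxygen from one end of the step to the other. At the saddle point the reacting atoms C6, C3, O2, C4, C7 and C9 form a ring of six atoms.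

Energies are electronic, at B3LYP-D3(BJ)/def2-SVP in the gas phase, counted from the minimum at the reactant end of the path; how far a bond has come means the share made of its change in Wiberg bond order between the path's two ends. This step's barrier is 25.5 kcal/mol and its reaction energy -22.4 kcal/mol. The saddle point in numbers: C6-C9 2.44 Å (bond order 0.22) and O2-C4 1.95 Å (bond order 0.42). At the saddle point the two forming and breaking bonds have come 39% of their way on the mean; its class, 206 steps computed alike, has a median of 39%, with eight of ten from 35% to 40%: this step lies at that median. Cut in two at their median reaction energy, -23.6 kcal/mol, these steps part so: the more downhill half has its saddle points at a median of 38%, the other half at 40%: in this class the bonds have come less far at the saddle points of the more downhill steps; this step is of the less downhill half. Three classes, computed alike and ordered by their median reaction energies, each with that median and, behind it, the median of how far the bonds have come at its saddle points: a diimide reduction of an alkene, 231 steps: -71.4 kcal/mol, 21%; this step's class, 206 steps: -23.6 kcal/mol, 39%; a [1,5]-sigmatropic shift of a silyl group around a cyclopentadiene ring, 218 steps: +1.8 kcal/mol, 51%. On a next step of this step's class allow for 4 points to either side of the class's median: eight of ten or more of its steps lie within that; less far the more downhill that next step is.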